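`C=N[CH:2]([OH:9])[C:6](=C)[CH:4]=[O:8]`

What does this step do to its molecule, and what can I carry from it to a further step of the same sort?

Start with the groups as drawn: C2 bears a hydroxyl group, O9-H9, and the nitrogen of an imine with a methylene end, and next to C2 stands C6, which carries a methylene group by a double bond and the aldehyde group of C4 and O8. The reaction reads `C=N[CH:2]([OH:9])[C:6](=C)[CH:4]=[O:8]>>C=[C:6]=[CH:4][OH:8].C=N[CH:2]=[O:9]`. In this step, as in every member of its class, a hydrogen-oxygen bond forms, a carbon-carbon bond breaks, a hydrogen-oxygen bond breaks, a carbon-carbon single bond becomes a double bond, a carbon-oxygen single bond becomes a double bond and a carbon-oxygen double bond becomes a single bond; the members are steps that start from one molecule, all from two public data sets and recomputed here. Of a structure only the changing bonds, and which of them have an atom in common, decide on membership; 10 non-hydrogen atoms is the largest member's size.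

Now the account of the atoms. There is one reactant, and both oxygens belong to it: H9 starts on O9 and ends on O8, as the O9-H9 bond breaks and the O8-H9 bond forms. C6-C2 breaks, which parts the molecule into two. C2-O9 rises to a double bond, C4-C6 rises to a double bond, and C4-O8 drops to a single bond. At the saddle point the reacting atoms H9, O9, C2, C6, C4 and O8 form a ring of six atoms. One product is hydroxyallene, `C=[C:6]=[CH:4][OH:8]`, where C6 now has a double bond on each side and O8 bears the former H9 as a new hydroxyl group. The other is `C=N[CH:2]=[O:9]`, where C2 now bears O9 as a carbonyl oxygen.

In this class one molecule passes through the saddle point; level, geometries and harmonic frequencies: B3LYP-D3(BJ)/def2-SVP; an ideal gas, 298.15 K, 1 atm; barriers count from the minimum at the reactant end of the path. Zero-point energy, thermal enthalpy and entropy all change on the way up; the first two changes, and minus the temperature times the third, make the electronic barrier a free energy of activation. In electronic energy the barrier is 45.2 kcal/mol, in free energy 41.1 kcal/mol: this step's correction comes to -4.1 kcal/mol. The class is counted over 31 steps: their median correction is -3.6 kcal/mol, and four in five of them fall between -4.3 kcal/mol and -1.4 kcal/mol; the step told here lies inside that range. With 3.6 kcal/mol taken off, the electronic barrier met the barrier in free energy within 2.2 kcal/mol in at least four of five counted steps; the same serves for a further step of the class. Here: 41.6 kcal/mol with the median correction, 41.1 kcal/mol by the calculation: 0.5 kcal/mol apart, inside the margin.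

How often such an estimate holds was counted on some computed cases of the class; for further cases it may hold less often.

With the geometries unchanged, a better level, ωB97M-V/def2-TZVP, gives this step an electronic barrier of 52.4 kcal/mol.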